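In `C[C:2]1(C)[CH:7]=[CH:4][CH:9]=[C:3](c2ccccc2)[S:6]1>>C[C:2](C)=[CH:7]/[CH:4]=[CH:9]\[C:3](c1ccccc1)=[S:6]`, which bonds between the labelled atoms have to be made and broken, beginning with S6-C2?

The step drawn here, read from left to right, is a six-electron ring opening of a 2H-thiopyran, in which the bond from sulfur to the saturated ring carbon breaks, to an open-chain thiocarbonyl compound with a cis middle double bond.

On the left stands a six-membered ring of five carbon atoms and one sulfur atom. In it S6 is bonded to C2 and to C3. C2 carries two methyl groups and has no hydrogen; C3 carries a phenyl group; C7, C4 and C9 carry one hydrogen each. C7-C4 and C9-C3 are double bonds in the ring, and the single bond C4-C9 joins them. On the right stands an open chain that runs from C2 through C7, C4 and C9 to C3 and ends at S6. S6-C2 breaks, and C3 is the one partner left to S6. S6-C3 rises to a double bond at the sulfur end of the chain. At the other end, C2-C7 rises to a double bond. C7-C4 drops to a single bond, C4-C9 rises to a double bond with C7 and C3 cis across it, and C9-C3 drops to a single bond.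

Each reaction energy is taken between the reactant and the product, each at its lowest located minimum; both levels are run on one set of geometries, from B3LYP-D3(BJ)/def2-SVP; all energies are electronic energies in the gas phase. This step's reaction energy reads 13.6 kcal/mol at B3LYP-D3(BJ)/def2-SVP and 20.1 kcal/mol at ωB97M-V/def2-TZVP: a shift of +6.5 kcal/mol. Over 290 counted steps of this class, the same change of level shifts the reaction energy by +5.6 kcal/mol in the median, by +3.8 kcal/mol to +7.0 kcal/mol in eight of ten; among those counted, this step lies inside that span. For a further step in this class, the class's rule gives its reaction energy at ωB97M-V/def2-TZVP as the one at B3LYP-D3(BJ)/def2-SVP plus 5.6 kcal/mol, allowing 1.8 kcal/mol (how far the span above reaches from its median); such a margin covers the move from one level to the other and says nothing of the error left at the second. For this step the rule yields 13.6 kcal/mol plus 5.6 kcal/mol, that is 19.2 kcal/mol; the value computed at ωB97M-V/def2-TZVP is 20.1 kcal/mol, 0.9 kcal/mol away, inside the margin.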